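`[CH2:4]=[CH2:1].C[C:9](=[O:6])[O:10][OH:3]>>[CH2:4]1[CH2:1][O:3]1.C[C:9]([OH:6])=[O:10]`

`C[CH:1]=[CH2:4].C[C:9](=[O:6])[O:10][OH:3]>>C[C@@H:1]1[CH2:4][O:3]1.C[C:9]([OH:6])=[O:10]`

Taken from left to right as drawn, the one reaction is an epoxidation of an alkene by a peracid (the Prilezhaev reaction) and so is the other.

The hydrogen member and the methyl member share one peracid on the left-hand side and one carboxylic acid on the right-hand side. The partner of the peracid on the left-hand side is ethene in the hydrogen member and propene in the methyl member, each with a double bond between C1 and C4. On the right-hand side, C1, C4 and O3 form a three-membered ring. Three bonds are new there: C4-O3, C1-O3 and H3-O6. Two are gone: O3-H3 and O3-O10. C4-C1 drops to a single bond, as does C9-O6, and O10-C9 rises to a double bond. The one group changed sits on C1, an atom whose bonds change: a hydrogen atom in the hydrogen member, a methyl group in the methyl member. It stands on C1 on each side, in the alkene on the left-hand side and on the ring on the right-hand side.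

The reaction energies compared are electronic ones, from the single level B3LYP-D3(BJ)/def2-SVP; two reaction energies within 1.0 kcal/mol of each other are too close to call; otherwise the more negative one is named as the lower; a reaction energy is, for both members, the difference between the separate, relaxed molecules of the two sides, left-hand side subtracted from right-hand side; the structures of reactants and products were optimised once, in the gas phase, and both media use them. Taken in the gas phase, the reaction energy is -46.1 kcal/mol in the hydrogen member's case and -47.9 kcal/mol in the methyl member's: a difference of 1.8 kcal/mol, and the methyl member lies lower. For the reaction energy in a conductor-like polarizable continuum model of toluene the calculation returns -47.5 kcal/mol for the hydrogen member and -49.3 kcal/mol for the methyl member, so that the methyl member lies 1.8 kcal/mol lower. On paper, the methyl member's reaction forwards and the hydrogen member's backwards add up to an exchange, whose energy is the methyl member's reaction energy less the hydrogen member's. The hydrogen member's reaction energy shifts by -1.4 kcal/mol between the gas phase and the conductor-like model of toluene; the methyl member's shifts by -1.4 kcal/mol: the difference stays at -1.8 kcal/mol, the same to the tenth. For 570 pairs from 412 reactions of the class, the median sizes are 1.5 kcal/mol for the shift of a reaction energy and 0.2 kcal/mol for the change of a difference; in eight pairs out of ten the change stays at 0.5 kcal/mol or less; 314 pairs can be ranked in the gas phase, and in the conductor-like model of toluene the ranking is unchanged in 302, reversed in none and lost, as too close, in 12; this pair is part of that count. For a pair of the class that was not counted, take the difference in the conductor-like model of toluene to be its value in the gas phase: within 0.5 kcal/mol of that value eight times out of ten; the lower member stays the lower in 302 of 314 pairs that can be ranked; the 0.2 kcal/mol of a difference compares with 1.5 kcal/mol for a reaction energy on its own: at least double; the 0.5 kcal/mol reflects how the differences scatter, not how accurate the continuum model is. The rule holds exactly here: the difference is the same to the tenth at both settings; and the methyl member keeps the lower reaction energy from the gas phase to the conductor-like model of toluene.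

How often such an estimate holds was counted on some computed cases of the class; for further cases it may hold less often.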